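`N#C[C:4]1(C#N)[CH:7]=[CH:2][CH:3]=[CH:9][CH2:1][S:5]1(=O)=O>>N#C[C:4](C#N)=[CH:7]/[CH:2]=[CH:3]\[CH:9]=[CH2:1].O=[S:5]=O`

`N#CC[C:4]1(CC#N)[CH:7]=[CH:2][CH:3]=[CH:9][CH2:1][S:5]1(=O)=O>>N#CC[C:4](CC#N)=[CH:7]/[CH:2]=[CH:3]\[CH:9]=[CH2:1].O=[S:5]=O`

The two reactions drawn here belong to one class: read from left to right, each is a cheletropic loss of sulfur dioxide from a 2,7-dihydrothiepine 1,1-dioxide to a hexa-1,3,5-triene whose middle double bond is cis along the chain.

The single change from the cyano member to the cyanomethyl member is the pair of groups on C4: the cyano member carries two cyano groups there, each joined through its own carbon, and the cyanomethyl member carries two cyanomethyl groups, each joined through its methylene carbon. Everything else in the two drawings is the same. Each starting material is a seven-membered ring of six carbons and one sulfur, and that sulfur carries two oxygens. Going round the ring from S5, you meet C4, then C7 and C2 joined by a double bond, then C3 and C9 joined by a second double bond, then C1, a methylene carbon bonded to S5.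

The bond changes are the same for both members. Two bonds break, C4-S5 and C1-S5, and the sulfur leaves with its two oxygens. C4-C7 rises to a double bond, C2-C3 rises to a double bond and C9-C1 rises to a double bond; C7-C2 drops to a single bond and C3-C9 drops to a single bond. The changed groups stand directly on C4, which is one end of a breaking bond. Each reaction gives sulfur dioxide and a triene whose six-carbon chain runs from C4, still bearing the member's two groups, to C1 at the open end.

A gap is called only where it is larger than 1.0 kcal/mol; for either member a barrier is the height above the reactant at its lowest located minimum; the numbers compared are electronic energies in the gas phase; both levels are asked on one set of geometries, optimised at B3LYP-D3(BJ)/def2-SVP. At M06-2X/def2-TZVP, the cyano member has a barrier of 20.8 kcal/mol and the cyanomethyl member one of 32.1 kcal/mol; the cyano member's is the lower by 11.3 kcal/mol. The cyano member's barrier stands at 24.1 kcal/mol and the cyanomethyl member's at 35.0 kcal/mol at ωB97M-V/def2-TZVP, a gap of 10.9 kcal/mol with the cyano member as the lower. Set against M06-2X/def2-TZVP, ωB97M-V/def2-TZVP moves the cyano member's barrier by +3.3 kcal/mol and the cyanomethyl member's by +2.9 kcal/mol; the gap between the two, counted as the cyanomethyl member's barrier less the cyano member's, changes from +11.3 kcal/mol to +10.9 kcal/mol, by 0.4 kcal/mol. Taking the counted pairs of the class together, 128 pairs of 92 reactions, the sizes of the moves have these medians: 2.8 kcal/mol for a barrier, 0.1 kcal/mol for a gap; for eight of ten gaps the move is 0.2 kcal/mol or less; the order that is called at M06-2X/def2-TZVP, in 71 pairs, stands at ωB97M-V/def2-TZVP in 66, is turned round in none and is too close to call in 5; the count holds this pair too. As for a further pair of this class, the gap at M06-2X/def2-TZVP carries over to ωB97M-V/def2-TZVP as it is, within 0.2 kcal/mol in eight cases of ten; against a gap's 0.1 kcal/mol, a barrier's own median move is 2.8 kcal/mol: twice as much or more; these numbers are on the change of level alone, not on how true either level is. Worked on this pair: a move of 0.4 kcal/mol, beyond the 0.2 kcal/mol that eight of ten keep; the order of the two holds, with the cyano member the lower at M06-2X/def2-TZVP as at ωB97M-V/def2-TZVP.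

How often such an estimate holds was counted on some computed cases of the class; for further cases it may hold less often.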